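At the reactant end of the path stand two molecules, `O=[N+]([O-])c1cccc([N:3]=[N+:9]=[N-:6])c1` and `FC(F)(F)[C:8]#[N:2]`, and the drawn product is `O=[N+]([O-])c1cccc(-[n:3]2[n:9][n:6][n:2][c:8]2C(F)(F)F)c1`. The step drawn here, read from left to right, is a 1,3-dipolar cycloaddition of an organic azide to a nitrile.

In the first molecule a benzene ring carries a nitro group and, meta to it, a chain of three nitrogen atoms: N3 is bonded to the ring, N9 stands in the middle with a formal positive charge, and N6 at the terminus bears a formal negative charge. In the second molecule C8 carries a trifluoromethyl group and is joined to N2 by a triple bond. The product contains a five-membered ring of four nitrogen atoms and one carbon atom. Read around that ring, the atoms run N3, N9, N6, N2, C8. The aryl group stays on N3, which links the nitrobenzene fragment to the ring through a nitrogen atom, and the trifluoromethyl group stays on C8, the sole carbon of the ring. N2 now stands between N6 and C8, and N9 between N3 and N6.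

Comparing the two sides of the drawing gives the two bonds that must form: N3-C8 and N6-N2, each joining an end of the azide chain to an end of the nitrile. No bond is drawn as broken. C8-N2, drawn triple on the left, and N9-N6, drawn double on the left, both stand as ring bonds on the right.

Unless something else is named, an energy here is an electronic energy at B3LYP-D3(BJ)/def2-SVP in the gas phase, and a barrier is counted from the complex of the two partners. The charges are IAO charges and the bond orders are of Wiberg's kind, in the IAO basis.

Where does the transition state lie on the path? The transition state comes at 44% of the stretch of the path in which the bonds change. How far have the bond changes come at that point? Judged by how far the bond changes have come at the transition state, 30% on average (under 40% early, over 60% late), the transition state is early; the per cent of the stretch says where it lies on the way, which is another measure. And how high is the barrier? The calculation gives a 21.9 kcal/mol barrier in electronic energy above the complex of the two partners at B3LYP-D3(BJ)/def2-SVP in the gas phase. Beside it stands a 25.2 kcal/mol barrier in electronic energy above the complex of the two partners at ωB97M-V/def2-TZVP//B3LYP-D3(BJ)/def2-SVP in the gas phase. The path has a single stage.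

The pairs to look at next are N3 with C8 and N6 with N2. 50% into the stretch of the path in which the bonds change, the electronic energy at B3LYP-D3(BJ)/def2-SVP in the gas phase stands at 21.3 kcal/mol above the complex of the two partners; N3-C8 is 1.84 Å long (bond order 0.51), N6-N2 is 2.03 Å long (0.44). The same two pairs, N3 with C8 and N6 with N2, are the ones to read further along the path. 98% into that stretch the energy stands at -17.6 kcal/mol; N3-C8 is 1.41 Å long (bond order 1.16), N6-N2 is 1.43 Å long (1.19). At 98% of that stretch the path is not yet at its end: the energy there lies 8.6 kcal/mol above the minimum at the product end of the path. The calculation finds a reaction energy of -26.2 kcal/mol in electronic energy between the minima at the two ends of the path at B3LYP-D3(BJ)/def2-SVP in the gas phase.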